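As drawn in `Fc1cccc([C@@H:7]2[CH:11]=[CH:3][CH2:5][CH:1]=[CH:6]2)c1>>Fc1cccc(-[c:7]2[cH:11][cH:3][cH:5][cH:1][cH:6]2)c1.[H][H]`, a six-membered ring carries a fluorophenyl group, with the fluorine meta to the bond that joins the two rings. That group stands on C7, which also bears H7. Across the ring lies C5, which bears H5 and one further hydrogen and no other group. C7 has C11 and C6 as neighbours in the ring, and C5 has C3 and C1. Between C7 and C5 there are thus two ring atoms on either side: C11 and C3 on one, C6 and C1 on the other. C11-C3 and C1-C6 are the two double bonds as drawn, and each links a neighbour of C7 to a neighbour of C5. The other four ring bonds, C7-C11, C7-C6, C3-C5 and C5-C1, are single as drawn. H7-C7 and C5-H5 break, and H7-H5 forms. The two hydrogens leave as `[H][H]`. In `Fc1cccc(-c2ccccc2)c1` the former diene ring is drawn aromatic. The fluorophenyl group takes part in none of the bonds that change.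

As drawn, from left to right, this step is a loss of dihydrogen from a cyclohexa-1,4-diene to an arene.

From these structures alone, the forecaster pictured both carbon-hydrogen bonds breaking and the new bond forming in one motion through a single transition state. The forecaster reasoned that the path should therefore run in one stage. Two carbon-hydrogen bonds would have to stretch at the same time while the two hydrogens travelled to meet, and the forecaster judged that this demand would fix the height of the barrier. The forecaster argued that the fluorophenyl group on C7 would lower that cost somewhat. The forecaster reasoned that H7-H5 would form only once both hydrogens were released, and that H7-C7 would therefore change earlier than H7-H5. The forecaster judged that the energy change would be close to thermoneutral, and it concluded that the transition state should sit roughly midway between the two ends of the path.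

The path can now be followed from the reactant end. The level is B3LYP-D3(BJ)/def2-SVP in the gas phase and the energies are given in electronic energy, unless something else is named; a barrier is counted from the minimum at the reactant end of the path. The bond orders are of Wiberg's kind, in the IAO basis. Two distances tell how far the hydrogens stand from their carbons, and a third tells how far they stand from each other; the bond orders give the same three bonds in a second measure. Those three bonds are the things to look at in the molecule at the opening of the stretch in which the bonds change. At 1% of the stretch of the path in which the bonds change the electronic energy at B3LYP-D3(BJ)/def2-SVP in the gas phase is 21.4 kcal/mol above the minimum at the reactant end of the path, with H7-H5 at 1.65 Å (bond order 0.03), H7-C7 at 1.14 Å (0.85), C5-H5 at 1.14 Å (0.87).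

How many stages does the path have? The blind forecast that the path would run in one stage holds: the path has a single stage.

Where does the transition state lie? The transition state comes at 36% of the stretch of the path in which the bonds change. The blind forecast that the transition state would be central holds: judged by how far the bond changes have come, the transition state is central.

How high is the summit? The climb to the transition state comes out as a barrier in electronic energy above the minimum at the reactant end of the path at B3LYP-D3(BJ)/def2-SVP in the gas phase that comes to 45.2 kcal/mol. Beside it stands a barrier in electronic energy above the minimum at the reactant end of the path at ωB97M-V/def2-TZVP//B3LYP-D3(BJ)/def2-SVP in the gas phase that comes to 48.8 kcal/mol. The blind forecast of 44.0 kcal/mol for the barrier in electronic energy above the minimum at the reactant end of the path at B3LYP-D3(BJ)/def2-SVP in the gas phase was 1.2 kcal/mol too low, which counts as a hit.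

Do the two carbon-hydrogen bonds change one after the other? Along the path H7-C7 and C5-H5 change together, and at the transition state, H7-C7 and C5-H5 are about equally far along. Bond by bond, H7-C7 reaches half of its change at 36% of the stretch of the path in which the bonds change, C5-H5 reaches half of its change at 37% of that stretch, and H7-H5 reaches half of its change at 41% of that stretch. For the two bonds that share H7, the blind forecast that H7-C7 would change before H7-H5 along the path stays open: the calculation does not settle it.

Towards the close of the stretch the same three bonds are the ones to read again, now with the two hydrogens as a pair and the ring carbons on their own. At 95% of the stretch of the path in which the bonds change the electronic energy at B3LYP-D3(BJ)/def2-SVP in the gas phase is 19.7 kcal/mol above the minimum at the reactant end of the path, with H7-H5 at 0.77 Å (bond order 0.93), H7-C7 at 2.08 Å (0.05), C5-H5 at 2.06 Å (0.05). At 95% of that stretch the path is not yet at its end: the energy there lies 26.0 kcal/mol above the minimum at the product end of the path. The calculation gives a reaction energy of -6.3 kcal/mol in electronic energy between the minima at the two ends of the path at B3LYP-D3(BJ)/def2-SVP in the gas phase.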